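The ring of six reacting atoms at the saddle point of `CS[C:2](=[S:4])[O:7][CH2:6][CH2:5]O[Si](C)(C)C>>CS[C:2]([SH:4])=[O:7].C[Si](C)(C)O[CH:5]=[CH2:6]` runs from H5 to S4, C2, O7, C6, C5 and back to H5. The step drawn here, read from left to right, is a Chugaev elimination.

The left-hand side is one molecule with two ends. At one end stands C2, the thiocarbonyl carbon. It carries a methylthio group, a double bond to the sulfur S4 and a single bond to the oxygen O7. A two-carbon chain is attached to O7: C6 is a methylene bound to O7, and C5 is a second methylene, bound to C6. C5 bears H5, another hydrogen and the oxygen of a trimethylsilyl ether, and that oxygen forms the other end of the molecule, with three methyl groups on its silicon. The hydrogen that moves is therefore on the carbon bearing the silyl ether oxygen, two bonds away from O7, and the atom that receives it is the thiocarbonyl sulfur.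

Six bonds change in this one drawn step. The C5-H5 bond breaks and the H5-S4 bond forms, which puts the hydrogen on sulfur. The C6-O7 bond breaks, and that separates the two-carbon chain from O7. C2-S4 drops to a single bond, O7-C2 rises to a double bond, and C5-C6 rises to a double bond. One molecule on the left gives two on the right. In one product, C2 carries the methylthio group, the carbonyl oxygen O7 and a thiol sulfur S4 with the former H5 on it. The other product is a silyl enol ether: C5 bears the silyl ether oxygen, one hydrogen and the new double bond to C6, a terminal methylene.

Counted from the reactant at its lowest located minimum; in this class one molecule passes through the saddle point; all at B3LYP-D3(BJ)/def2-SVP in the gas phase, the geometries and harmonic frequencies too. Added here is the change in zero-point energy, the energy that a molecule's vibrations keep even at absolute zero. 39.8 kcal/mol in electronic energy, 35.3 kcal/mol with zero-point energy: a correction of -4.5 kcal/mol. 109 reactions counted for the class: a median correction of -4.5 kcal/mol, four in five between -5.2 kcal/mol and -3.6 kcal/mol. For a further reaction of the class: its electronic barrier less 4.5 kcal/mol, margin 0.9 kcal/mol: enough in at least four of five counted reactions. 39.8 kcal/mol less 4.5 kcal/mol leaves 35.3 kcal/mol; computed: 35.3 kcal/mol; the gap, 0.0 kcal/mol, lies inside the margin.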